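Start with the five-membered ring of `CC(C)[C:7]1=[C:9](Cl)[C:6](=[O:3])[C:5](=[O:4])[O:8]1` and walk round it with me. C7 carries the isopropyl group, and C9, its partner in the ring double bond, carries the chlorine. C6 and C5 are two adjacent carbonyl carbons, with O3 on C6 and O4 on C5, and the ring oxygen O8 links C5 back to C7. What does C5 hold? Three atoms: O4, O8 and C6.

Now set the whole reaction beside that ring: `CC(C)[C:7]1=[C:9](Cl)[C:6](=[O:3])[C:5](=[O:4])[O:8]1>>CC(C)[C:7]([C:9](Cl)=[C:6]=[O:3])=[O:8].[C-:5]#[O+:4]`. What has left? On the right, C5 and O4 stand alone as carbon monoxide, and the remainder is an open chain. Which bonds must go for that? Both ring bonds at C5: O8-C5 breaks and C5-C6 breaks, so two bonds break and the ring is gone. Does any new pair of atoms become bonded? No: every bond on the right joins atoms that are already neighbours on the left.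

So what becomes of the atoms that have lost a partner? Follow them along the chain. O8 is now bonded to C7 alone, and O8-C7 rises to a double bond. C7 then has no room for its ring double bond, and C9-C7 drops to a single bond. C6 has lost C5, C9 has a valence to spare, and C6-C9 rises to a double bond. C6 keeps O3, so the chain ends in a ketene, with C9 doubly bonded to C6 and C6 doubly bonded to O3, while C7 becomes a ketone carbon bearing the isopropyl group. The chlorine stays on C9. And the small fragment? C5 holds O4 alone, drawn with a triple bond in `[C-]#[O+]`.

How high is the pass for all of this?

Energies are electronic, at B3LYP-D3(BJ)/def2-SVP; the barrier is counted from the minimum at the reactant end of the path; each number in a solvent rests on single points at the gas-phase geometries and is set against the gas phase; 0.5 kcal/mol or less counts as about the same. The calculation gives this ring opening a barrier of 30.7 kcal/mol in the gas phase. In acetonitrile the conductor-like model raises the barrier by 3.5 kcal/mol and SMD raises it by 5.0 kcal/mol. In toluene the conductor-like model raises the barrier by 1.9 kcal/mol and SMD raises it by 3.1 kcal/mol. In the conductor-like model the barrier comes out 1.6 kcal/mol higher in acetonitrile than in toluene. The charges are IAO charges. The labelled atoms are the ring atoms C5, C6, C7, C9 and O8 and the carbonyl oxygens O3 and O4; at them O8-C5 and C5-C6 break, O8-C7 and C6-C9 rise to double bonds, C9-C7 drops to a single bond, and C5-O4 becomes the triple bond of carbon monoxide. At the transition state the labelled atoms bear about as much charge, signs aside, as at the reactant end of the path. Take 100 steps computed alike whose labelled atoms bear about as much charge, signs aside, at the transition state: acetonitrile in the conductor-like model lowers the barrier in 47 of them, leaves it about the same in 35 and raises it in 18; this step is among the 18 with the higher barrier; in SMD acetonitrile raises this step's barrier.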